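Notes to self on this pair of paths. Start with the drawing. In `FC(F)(F)[C:4]#[N+:1][O-:6]` the chain runs C4, N1, O6, with the trifluoromethyl group on C4, a formal plus on N1 and a formal minus on O6. The partner is the cis alkene `CC/[CH:8]=[CH:9]\C`. C8 carries an ethyl group, C9 a methyl group, and each of the two has one hydrogen. C4 and O6 are the ends of the chain and C8 and C9 are the ends of the double bond, so the ends can pair up in two ways.

Path 1 is drawn as `FC(F)(F)[C:4]#[N+:1][O-:6].CC/[CH:8]=[CH:9]\C>>CC[C@H:8]1[O:6][N:1]=[C:4](C(F)(F)F)[C@H:9]1C`. There C4-C9 forms and O6-C8 forms, which puts C4 on the methyl-bearing carbon. Path 2 is drawn as `FC(F)(F)[C:4]#[N+:1][O-:6].CC/[CH:8]=[CH:9]\C>>CC[C@@H:8]1[C:4](C(F)(F)F)=[N:1][O:6][C@@H:9]1C`. There C4-C8 forms and O6-C9 forms, which puts C4 on the ethyl-bearing carbon. On both paths C8-C9 drops to a single bond and N1-C4 drops to a double bond. Both products hold a five-membered ring made of C4, N1, O6, C8 and C9.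

The forecaster reasoned that electronics would give no strong bias, since neither alkene carbon is terminal or bears a heteroatom. It reasoned that only the matching of sizes at the two ring ends would remain. The forecaster thought that the trifluoromethyl group would make C4 the demanding end and that O6 would be the slender one. Ethyl should take up more room than methyl, which would give path 1 slightly less repulsion at the new carbon-carbon bond. The forecaster also thought that the ethyl group might donate a little better and that this might draw C4 toward C8, but that direction is probably mistaken, since a better donor on C8 should draw the electrophilic C4 toward C9. It judged that the two effects, as it pictured them, would largely cancel. The forecaster judged that the two barriers would lie very close together, with path 1 marginally lower.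

What follows is electronic energy at ωB97M-V/def2-TZVP on geometries from B3LYP-D3(BJ)/def2-SVP in the gas phase wherever nothing else is named, with each barrier counted from the separated molecules. The blind forecast that the two barriers would come out about the same holds: the barrier in electronic energy above the separated molecules at ωB97M-V/def2-TZVP//B3LYP-D3(BJ)/def2-SVP in the gas phase on path 2, 10.8 kcal/mol, and that on path 1, 10.5 kcal/mol, are about the same. Put as a gap, the barrier in electronic energy above the separated molecules at ωB97M-V/def2-TZVP//B3LYP-D3(BJ)/def2-SVP in the gas phase of path 1 and that of path 2 lie 0.3 kcal/mol apart, which counts as about the same. Path 1 and path 2 lie too close to name a winner.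

Now the saddle points, each with the reacting atoms in a ring of five. The optimised structure has 2.24 Å for C4-C9 and 2.54 Å for O6-C8 at the transition state of path 1. Its rival has 2.24 Å for C4-C8 and 2.49 Å for O6-C9 at the transition state of path 2.

How far have the bonds come? The convention first: the bond orders are of Wiberg's kind, in the IAO basis, at B3LYP-D3(BJ)/def2-SVP. In the calculation, the transition state is early in both paths. The two paths are about the same in the mean share of their change in bond order that the two forming bonds have made and the synchronicity, all at the transition state.

On to the two products, `CC[C@H]1ON=C(C(F)(F)F)[C@H]1C` and `CC[C@@H]1C(C(F)(F)F)=NO[C@@H]1C`. The reaction energy in electronic energy between the separate, relaxed molecules of the two sides at ωB97M-V/def2-TZVP//B3LYP-D3(BJ)/def2-SVP in the gas phase on path 2, -58.3 kcal/mol, and that on path 1, -58.5 kcal/mol, are about the same.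

One last look at the pair of barriers: the barrier in electronic energy above the separated molecules at B3LYP-D3(BJ)/def2-SVP in the gas phase on path 2, 5.8 kcal/mol, and that on path 1, 5.5 kcal/mol, are about the same.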